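`C[Si](C)(C)[C:9]1=[C:4](Cl)[C:3](=[O:1])[C:2](=[O:6])[O:8]1>>C[Si](C)(C)[C:9]([C:4](Cl)=[C:3]=[O:1])=[O:8].[C-:2]#[O+:6]`

`Fc1ccc([C:9]2=[C:4](Cl)[C:3](=[O:1])[C:2](=[O:6])[O:8]2)cc1>>[O+:6]#[C-:2].Fc1ccc([C:9](=[O:8])[C:4](Cl)=[C:3]=[O:1])cc1`

The pair shown is made of two reactions of a single class: from left to right as drawn, a loss of carbon monoxide from a furan-2,3-dione to an alpha-oxoketene each time.

The single change between the two structures is the group on C9: the trimethylsilyl member carries a trimethylsilyl group there, the 4-fluorophenyl member a 4-fluorophenyl group. On the left-hand side of each reaction stands one molecule, built on a five-membered ring. That ring runs from O8 through C2, C3, C4 and C9 back to O8, with carbonyl oxygens O6 on C2 and O1 on C3 and a double bond between C4 and C9. On the right-hand side stand two molecules: carbon monoxide, made of C2 and O6, and an open-chain alpha-oxoketene, in which C9 bears O8 as a ketone oxygen and is joined through C4 to C3 and O1, the ketene end. The same bonds change in both members. O8-C2 breaks and C2-C3 breaks, so the ring is open and C2 stays bonded to O6 alone. O8-C9 rises to a double bond, C3-C4 rises to a double bond, and C4-C9 drops to a single bond. C2-O6 is drawn double on the left-hand side and triple on the right-hand side. The changed group stands on C9 on both sides, on an atom whose bonds change. C9 is bonded to O8, one end of the broken O8-C2 bond, and C2-C3 lies further off. In the trimethylsilyl member silicon is the atom bonded to C9. In the 4-fluorophenyl member a benzene ring carbon is bonded to C9, and the fluorine stands at the para position of that ring, further off.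

A reaction energy is, for both members, the difference between the separate, relaxed molecules of the two sides, left-hand side subtracted from right-hand side; at neither level is a structure relaxed again: reactants and products stand as optimised at B3LYP-D3(BJ)/def2-SVP; reaction energies are ranked with their signs, the more negative being the lower, and not ranked at 1.0 kcal/mol or less apart; neither the kind of energy nor the medium changes: each number is an electronic reaction energy in the gas phase.

For the reaction energy at M06-2X/def2-TZVP the calculation returns 23.2 kcal/mol for the trimethylsilyl member and 21.8 kcal/mol for the 4-fluorophenyl member: a difference of 1.4 kcal/mol, and the 4-fluorophenyl member lies lower.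

At ωB97M-V/def2-TZVP the trimethylsilyl member shows a reaction energy of 22.8 kcal/mol, the 4-fluorophenyl member one of 20.5 kcal/mol; the 4-fluorophenyl member's reaction energy is the lower of the two, by 2.3 kcal/mol.

Subtracting the trimethylsilyl member's reaction energy from the 4-fluorophenyl member's gives the energy of a formal exchange: the 4-fluorophenyl member's reaction forwards, the trimethylsilyl member's backwards.

The step from M06-2X/def2-TZVP to ωB97M-V/def2-TZVP changes the reaction energy of the trimethylsilyl member by -0.4 kcal/mol and that of the 4-fluorophenyl member by -1.3 kcal/mol; with its sign, the difference is -1.4 kcal/mol before and -2.3 kcal/mol after the change, 0.9 kcal/mol apart.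

The count for this class covers 345 pairs built from 238 reactions: one reaction energy shifts by 0.6 kcal/mol and a pair's difference by 0.2 kcal/mol (median sizes); in eight pairs out of ten the difference changes by 0.7 kcal/mol at most; ranking is possible at M06-2X/def2-TZVP for 197 pairs: at ωB97M-V/def2-TZVP the ranking comes out the same in 184, opposite in none, too close to call in 13; this pair was itself counted.

If a further pair from the class is to be judged, no correction is applied: the difference at M06-2X/def2-TZVP is taken over at ωB97M-V/def2-TZVP, and eight times out of ten that misses by 0.7 kcal/mol or less; in 184 of the 197 ranked pairs the lower member stays the same; single reaction energies are shifted at least twice as much, 0.6 kcal/mol against 0.2 kcal/mol in the median; agreement between the two settings is counted; the accuracy of either level is a separate matter.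

The rule, applied to this pair, misses by 0.9 kcal/mol, outside the 0.7 kcal/mol allowed; the 4-fluorophenyl member stays the lower member, at M06-2X/def2-TZVP and at ωB97M-V/def2-TZVP.

How often such an estimate holds was counted on some computed cases of the class; for further cases it may hold less often.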